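Nothing here is taken on trust, so start at the reactant end of the path, with what the drawn structures alone can tell. The whole step is `C[C:6](C)=[S+:9][O-:7].CC(C)(C)[C:4]#[CH:5]>>CC(C)(C)[C:4]1=[CH:5][C:6](C)(C)[S:9][O:7]1`.

The step drawn here, read from left to right, is a 1,3-dipolar cycloaddition of a sulfine (a thiocarbonyl oxide) to an alkyne.

What exactly stands on the left? In the sulfine, C6 carries two methyl groups and is drawn with a double bond to S9. S9 bears a formal positive charge and a single bond to O7, and O7 bears a formal negative charge. In the alkyne, C4 and C5 share a triple bond; C4 carries the tert-butyl group and C5 carries one hydrogen. And on the right? A five-membered ring of C4, C5, C6, S9 and O7, neutral as drawn, with the tert-butyl group still on C4 and both methyl groups still on C6. Two bonds form to close it: C6-C5 and O7-C4. C6-S9 drops to a single bond. The bond between C4 and C5 is drawn double in the ring.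

Two conventions come next. What follows is electronic energy at B3LYP-D3(BJ)/def2-SVP in the gas phase wherever nothing else is named, with each barrier counted from the complex of the two partners. Charges are IAO charges and bond orders are Wiberg bond orders in the IAO basis.

C6 has to reach C5, and O7 has to reach C4: how long are C6-C5 and O7-C4 on the way up? 25% into the stretch of the path in which the bonds change, the electronic energy at B3LYP-D3(BJ)/def2-SVP in the gas phase stands at 19.4 kcal/mol above the complex of the two partners; C6-C5 is 2.26 Å long (bond order 0.25), O7-C4 is 2.41 Å long (0.16).

Where, then, does the transition state lie? The transition state comes at 33% of the stretch of the path in which the bonds change. And how far have C6-C5 and O7-C4 come there by bond order? The two forming bonds have made 30% of their change in bond order at the transition state, on average: by that measure (under 40% early, over 60% late) it is early; where it lies on the way, in per cent of the stretch, is another measure.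

How high is that saddle point? The calculation finds a 20.4 kcal/mol barrier in electronic energy above the complex of the two partners at B3LYP-D3(BJ)/def2-SVP in the gas phase. Set beside it stands a 27.5 kcal/mol barrier in electronic energy above the complex of the two partners at ωB97M-V/def2-TZVP//B3LYP-D3(BJ)/def2-SVP in the gas phase.

Now the sceptic's main point: do C6-C5 and O7-C4 change in step, or does one of them run on its own? Along the path O7-C4 lags behind C6-C5. How wide is the gap between them? C6-C5 is half changed at 40% of the stretch of the path in which the bonds change, and O7-C4 is half changed at 58% of that stretch. The path runs in one stage.

What are C6-C5 and O7-C4 at the closing point of the stretch? 99% into the stretch of the path in which the bonds change, the electronic energy at B3LYP-D3(BJ)/def2-SVP in the gas phase stands at 36.6 kcal/mol below the complex of the two partners; C6-C5 is 1.56 Å long (bond order 0.97), O7-C4 is 1.45 Å long (0.97).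

Take care: the point at 99% of that stretch is not the path's end: its energy stands 16.1 kcal/mol above the minimum at the product end of the path. The step comes with a reaction energy of -52.7 kcal/mol in electronic energy between the minima at the two ends of the path at B3LYP-D3(BJ)/def2-SVP in the gas phase. The def2-SVP basis is too small for the bonds of oxidised sulfur. On the same geometries the more reliable ωB97M-V/def2-TZVP gives this step a reaction energy of -44.5 kcal/mol.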